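Read off the drawn reaction `[N-:6]=[N+:8]=[O:5].CN(C)C(=O)[CH:3]=[CH2:4]>>CN(C)C(=O)[C@H:3]1[O:5][N:8]=[N:6][CH2:4]1`, C3 carries the dimethylamide group through its carbonyl carbon, and C4 is a methylene end with no substituent. In nitrous oxide, N8 stands in the middle, with O5 on one side and N6 on the other. As drawn, from left to right, this step is a 1,3-dipolar cycloaddition of nitrous oxide to an alkene. Two bonds form, O5-C3 and N6-C4, and the atoms C3, O5, N8, N6 and C4 make up a five-membered ring in the product. C3-C4 drops to a single bond, and O5-N8 drops to a single bond.

The forecaster reasoned that nitrous oxide would be a reluctant dipole. The forecaster judged that the nitrogen-nitrogen unit would have to bend strongly to reach the cyclic transition state, and that the cost of this bending would dominate the barrier. The forecaster thought the orbitals of the dipole would be low-lying and poorly matched with the alkene, and the amide group should give little help. For the overall energy, the forecaster reasoned that two new bonds would be bought with the carbon-carbon pi bond and the pi bonding within the dipole. A product ring holding a nitrogen-nitrogen double bond and a nitrogen-oxygen single bond should make the reaction exothermic, though only moderately.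

The transition state holds the reacting atoms in a ring of five and has the amide carbonyl group s-cis to the reacting C3-C4 double bond. To put energies on it: the level is ωB97M-V/def2-TZVP//B3LYP-D3(BJ)/def2-SVP in the gas phase, the energies are given in electronic energy and a barrier is counted from the separated molecules, unless something else is named. The calculation finds a barrier of 26.7 kcal/mol in electronic energy above the separated molecules at ωB97M-V/def2-TZVP//B3LYP-D3(BJ)/def2-SVP in the gas phase. The blind forecast of 28.5 kcal/mol for the barrier in electronic energy above the separated molecules at ωB97M-V/def2-TZVP//B3LYP-D3(BJ)/def2-SVP in the gas phase came out 1.8 kcal/mol too high, which counts as a hit.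

This is one saddle point, and its height depends on the kind of energy quoted. Next comes a barrier of 27.8 kcal/mol in electronic energy with zero-point energy above the separated molecules at ωB97M-V/def2-TZVP//B3LYP-D3(BJ)/def2-SVP in the gas phase. The thermal correction leads to a barrier of 26.9 kcal/mol in enthalpy above the separated molecules at ωB97M-V/def2-TZVP//B3LYP-D3(BJ)/def2-SVP in the gas phase. Then stands a barrier of 39.0 kcal/mol in free energy (harmonic, 1 atm) above the separated molecules at ωB97M-V/def2-TZVP//B3LYP-D3(BJ)/def2-SVP in the gas phase. The treatment of the low modes gives a barrier of 39.1 kcal/mol in free energy (low modes after Grimme, 1 atm) above the separated molecules at ωB97M-V/def2-TZVP//B3LYP-D3(BJ)/def2-SVP in the gas phase. For dissolved species, the standard state of a free energy is a fixed molar concentration of each species in place of a fixed gas pressure. On that standard state the saddle point has a barrier of 37.1 kcal/mol in free energy (harmonic, 1 M) above the separated molecules at ωB97M-V/def2-TZVP//B3LYP-D3(BJ)/def2-SVP in the gas phase. With the low modes treated as before, the figure is a barrier of 37.3 kcal/mol in free energy (low modes after Grimme, 1 M) above the separated molecules at ωB97M-V/def2-TZVP//B3LYP-D3(BJ)/def2-SVP in the gas phase.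

The count can also start elsewhere, because the two partners form a complex at the reactant end of the path. From that minimum the calculation has a barrier of 31.2 kcal/mol in electronic energy above the complex of the two partners at ωB97M-V/def2-TZVP//B3LYP-D3(BJ)/def2-SVP in the gas phase. The same start yields a barrier of 34.6 kcal/mol in free energy (harmonic, 1 M) above the complex of the two partners at ωB97M-V/def2-TZVP//B3LYP-D3(BJ)/def2-SVP in the gas phase. How far apart do the two zeros lie? Counted from the complex of the two partners the barrier in electronic energy at B3LYP-D3(BJ)/def2-SVP in the gas phase is 5.6 kcal/mol higher than counted from the separated molecules. One caution: in a basis of this size each partner borrows the other's basis functions once the two are close, which lowers the complex and the transition state by a few kcal/mol against the separated molecules (basis-set superposition).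

The path ends at the five-membered ring. The two minima have a reaction energy that comes to -8.1 kcal/mol in electronic energy between the minima at the two ends of the path at ωB97M-V/def2-TZVP//B3LYP-D3(BJ)/def2-SVP in the gas phase. They also have a reaction energy that comes to -3.2 kcal/mol in electronic energy between the minima at the two ends of the path at B3LYP-D3(BJ)/def2-SVP in the gas phase. The two sides have a reaction energy that comes to -12.6 kcal/mol in electronic energy between the separate, relaxed molecules of the two sides at ωB97M-V/def2-TZVP//B3LYP-D3(BJ)/def2-SVP in the gas phase. The blind forecast of -13.0 kcal/mol for the reaction energy in electronic energy between the separate, relaxed molecules of the two sides at ωB97M-V/def2-TZVP//B3LYP-D3(BJ)/def2-SVP in the gas phase came out 0.4 kcal/mol too low, which counts as a hit.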